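Start with the ring of `C[n:6]1[n:2][n:5][c:7](C(F)(F)F)[n:3]1`. It has five atoms: N6, N2, N5, C7 and N3. You will find the methyl group on N6 and the trifluoromethyl group on C7, and N3, which carries no substituent, stands between those two atoms. N2 and N5 are bonded to each other. What has to go? C7-N5 breaks and N6-N2 breaks, which frees N2 and N5 as `N#N`. The rest of the ring stays behind as `C[N-:6][N+:3]#[C:7]C(F)(F)F`, with N3 between N6 and C7.

As drawn, from left to right, this step is a loss of dinitrogen from a 2,5-disubstituted tetrazole to a nitrile imine.

So how high is the barrier of this step? And when you quote that barrier, which kind of energy do you mean, and from which minimum do you count? Let us settle the convention: barriers are counted from the reactant at its lowest located minimum; unless something else is named they are given in electronic energy, in the gas phase, at ωB97M-V/def2-TZVP//B3LYP-D3(BJ)/def2-SVP. In the calculation this step has a 52.6 kcal/mol barrier in electronic energy above the reactant at its lowest located minimum at ωB97M-V/def2-TZVP//B3LYP-D3(BJ)/def2-SVP in the gas phase.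

Now walk from one kind of energy to the next. Zero-point energy is the vibrational energy that a molecule keeps even in its lowest vibrational state. What do you get once you include it? The step then shows a 48.7 kcal/mol barrier in electronic energy with zero-point energy above the reactant at its lowest located minimum at ωB97M-V/def2-TZVP//B3LYP-D3(BJ)/def2-SVP in the gas phase. Enthalpy comes next, and here you read a 49.5 kcal/mol barrier in enthalpy above the reactant at its lowest located minimum at ωB97M-V/def2-TZVP//B3LYP-D3(BJ)/def2-SVP in the gas phase. And free energy? The harmonic treatment gives a 47.9 kcal/mol barrier in free energy (harmonic, 1 atm) above the reactant at its lowest located minimum at ωB97M-V/def2-TZVP//B3LYP-D3(BJ)/def2-SVP in the gas phase. Treat the low modes after Grimme and you arrive at a 48.0 kcal/mol barrier in free energy (low modes after Grimme, 1 atm) above the reactant at its lowest located minimum at ωB97M-V/def2-TZVP//B3LYP-D3(BJ)/def2-SVP in the gas phase. What about the standard state? The harmonic treatment now gives a 47.9 kcal/mol barrier in free energy (harmonic, 1 M) above the reactant at its lowest located minimum at ωB97M-V/def2-TZVP//B3LYP-D3(BJ)/def2-SVP in the gas phase, and the Grimme treatment gives a 48.0 kcal/mol barrier in free energy (low modes after Grimme, 1 M) above the reactant at its lowest located minimum at ωB97M-V/def2-TZVP//B3LYP-D3(BJ)/def2-SVP in the gas phase.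

One question remains: where does the count begin? Every barrier so far starts from the reactant at its lowest located minimum. The minimum at the reactant end of the path is a starting point of its own. Here the step has a 52.6 kcal/mol barrier in electronic energy above the minimum at the reactant end of the path at ωB97M-V/def2-TZVP//B3LYP-D3(BJ)/def2-SVP in the gas phase.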